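The bonds to make and break carry their atom labels in the drawing: `CC(C)(C)/[N:4]=[C:5](\C)[N-:7][N+:9]#[C:6]C>>CC(C)(C)[n:4]1[c:6](C)[n:9][n:7][c:5]1C`. The step drawn here, read from left to right, is a ring closure of an N-imidoyl nitrile imine to a 4H-1,2,4-triazole.

The reactant is one open chain, and its reacting atoms run N4, C5, N7, N9, C6 along it. N4 bears a tert-butyl group and is double-bonded to C5. C5 bears a methyl group and is singly bonded to N7, which carries the formal minus charge. N7 is joined to N9, which carries the formal plus charge. N9 is triple-bonded to C6, the chain end, which bears the second methyl group. The two ends of the chain are N4 and C6, and the new bond C6-N4 forms between them. No bond breaks as drawn. C6-N9 drops from a triple to a double bond, C5-N4 drops to a single bond, and N7-C5 rises to a double bond. The product is a neutral five-membered ring, with both formal charges gone. N4 is now the ring nitrogen bearing the tert-butyl group, with the methyl-bearing C5 and C6 on either side of it, and N7 and N9 bear nothing beyond their ring bonds.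

Both barriers count from the reactant at its lowest located minimum, at B3LYP-D3(BJ)/def2-SVP, with geometries and harmonic frequencies of that level, as an ideal gas at 298.15 K and 1 atm; in this class one molecule passes through the saddle point. A free energy of activation holds more than the electronic barrier: the changes in zero-point energy and thermal enthalpy, and the entropy change times minus the temperature. A correction of +1.2 kcal/mol leads from this step's barrier of 3.9 kcal/mol in electronic energy to 5.1 kcal/mol in free energy. Among 33 steps of this class the correction runs from +0.4 kcal/mol to +1.2 kcal/mol in four cases of five, with +0.7 kcal/mol as its median; the step told here lies at the upper end of that range. With 0.7 kcal/mol added, the electronic barrier met the barrier in free energy within 0.5 kcal/mol in at least four of five counted steps; the same serves for a further step of the class. Here: 3.9 kcal/mol plus 0.7 kcal/mol makes 4.6 kcal/mol, against 5.1 kcal/mol computed: 0.5 kcal/mol apart, inside the margin.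

How often such an estimate holds was counted on some computed cases of the class; for further cases it may hold less often.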